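`[H]/N=[CH:3]/[C:5](N)(C=O)[C-:8]=[NH2+:9]`

Student: In this rearrangement, what really happens to the carbon that moves, and how high is the hill it has to cross?

Start with the bonds that have to be made and broken. C8-C3 forms. C5-C3 breaks. That is the whole of the skeletal change, and you can read it straight off the labelled reaction, `[H]/N=[CH:3]/[C:5](N)(C=O)[C-:8]=[NH2+:9]>>[H]/N=[CH:3]/[C:8]([NH2:9])=[C:5](\N)C=O`.

Look at the reactant, `[H]/N=[CH:3]/[C:5](N)(C=O)[C-:8]=[NH2+:9]`. The carbon C5 carries four groups: an amino group, an aldehyde group, the imine carbon C3, and the carbon C8. As drawn, C8 bears a formal negative charge and its neighbour N9 a formal positive one, with a double bond between them. In the product, `[H]/N=[CH:3]/[C:8]([NH2:9])=[C:5](\N)C=O`, the imine carbon C3 sits on C8, and both formal charges are gone. C8-N9 drops to a single bond, and C8-C5 rises to a double bond. So the imine group has shifted from one carbon to the adjacent one. The three carbons C3, C5 and C8 make up a ring of three atoms at the transition state, with C3 held between its old partner and its new one.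

That leaves several things open, which the drawing cannot tell us. Where along the path does the transition state lie? How are the two bonds to C3 placed there? Do they change together or one after the other? And how high is the barrier?

Two conventions before any number appears. For the energies, energies are given in electronic energy at B3LYP-D3(BJ)/def2-SVP in the gas phase, unless something else is named, and a barrier is counted from the minimum at the reactant end of the path. For the bonding, the bond orders are of Wiberg's kind, in the IAO basis.

Now walk along the path and stop at the top, keeping your eye on C3 and its two contacts inside the three-membered ring. The calculation finds that 40% into the stretch of the path in which the bonds change, the electronic energy at B3LYP-D3(BJ)/def2-SVP in the gas phase stands at 17.1 kcal/mol above the minimum at the reactant end of the path; C8-C3 is 1.84 Å long (bond order 0.48), C5-C3 is 1.80 Å long (0.53). As for the location of the saddle point, the transition state lies at 40% of the stretch of the path in which the bonds change.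

Next, the height. For the climb the calculation gives a barrier of 17.1 kcal/mol in electronic energy above the minimum at the reactant end of the path at B3LYP-D3(BJ)/def2-SVP in the gas phase. Energies taken on the same geometries give a barrier of 21.2 kcal/mol in electronic energy above the minimum at the reactant end of the path at ωB97M-V/def2-TZVP//B3LYP-D3(BJ)/def2-SVP in the gas phase.

Then go on toward the product end and look at the same two contacts again, and at the energy with them. According to the calculation, 95% into the stretch of the path in which the bonds change, the electronic energy at B3LYP-D3(BJ)/def2-SVP in the gas phase stands at -16.7 kcal/mol above the minimum at the reactant end of the path; C8-C3 is 1.50 Å long (bond order 1.07), C5-C3 is 2.21 Å long (0.07).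

Compare the lengths and bond orders at the two stops yourself; that is the useful part of the work. What remains is your question about the sequence of the two events at C3, and the calculation finds that along the path C5-C3 and C8-C3 change together.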